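What is actually on the page? Only the drawing can be trusted at this stage, so it comes in full: `C/[N+:2]([O-:8])=[CH:3]/C1CC1.FC(F)(F)OC[C:1]#[CH:4]>>C[N:2]1[O:8][C:1](COC(F)(F)F)=[CH:4][C@H:3]1C1CC1`. Read the left-hand partner atom by atom. N2 carries a methyl group and a formal positive charge. O8 sits on N2 alone, with a formal negative charge. C3 is double-bonded to N2 and holds one hydrogen and a cyclopropyl ring. Now the other partner. C1 and C4 are the two carbons of the triple bond. C4 is the terminal carbon and holds a hydrogen. C1 holds a methylene group, and that methylene leads through an oxygen to a trifluoromethyl group.

The step drawn here, read from left to right, is a 1,3-dipolar cycloaddition of a nitrone to an alkyne.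

What must change can also be read off with no help. Two bonds form, C3-C4 and O8-C1. C3-N2 drops to a single bond. C4-C1 is drawn triple on the left and double on the right. The molecule on the right holds a new five-membered ring, with nitrogen and oxygen as neighbours, and the methyl group and the cyclopropyl ring are still there on that ring.

For everything beyond the drawing, only the calculation can speak. Unless something else is named, an energy here is an electronic energy at B3LYP-D3(BJ)/def2-SVP in the gas phase and a barrier is counted from the complex of the two partners. By bond order is meant the Wiberg bond order in the IAO basis, by charge the IAO charge.

Take the atoms of the two new bonds, C3 with C4 and O8 with C1. How far apart are they at the opening of the stretch in which the bonds change? At 3% of the stretch of the path in which the bonds change, the electronic energy at B3LYP-D3(BJ)/def2-SVP in the gas phase is 8.4 kcal/mol above the complex of the two partners, with C3-C4 at 2.68 Å (bond order 0.05), O8-C1 at 2.51 Å (0.06).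

Where, along that stretch, does the transition state lie? 42% of the stretch of the path in which the bonds change lies before the transition state. How far have the bond changes come there? Judged by how far the bond changes have come at the transition state, 32% on average (under 40% early, over 60% late), the transition state is early; the per cent of the stretch says where it lies on the way, which is another measure. The path runs in one stage.

How high is that saddle point, by two methods? The calculation finds a 16.9 kcal/mol barrier at B3LYP-D3(BJ)/def2-SVP in the gas phase, in electronic energy, above the complex of the two partners. Beside it stands an 18.0 kcal/mol barrier at ωB97M-V/def2-TZVP//B3LYP-D3(BJ)/def2-SVP in the gas phase, in electronic energy, above the complex of the two partners.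

Then ask again about C3-C4 and O8-C1. What lengths and bond orders do they show toward the close of the stretch? At 96% of the stretch of the path in which the bonds change, the electronic energy at B3LYP-D3(BJ)/def2-SVP in the gas phase is 24.2 kcal/mol below the complex of the two partners, with C3-C4 at 1.57 Å (bond order 0.95), O8-C1 at 1.48 Å (0.95). At 96% of that stretch the path is not yet at its end: the energy there lies 14.4 kcal/mol above the minimum at the product end of the path. The calculation gives a reaction energy of -38.6 kcal/mol at B3LYP-D3(BJ)/def2-SVP in the gas phase, in electronic energy, between the minima at the two ends of the path.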